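The groups on and next to the reacting atoms come straight off the drawing: `C/[N:7]=[N+:6](\C)[N-:3]C(=O)C(F)(F)F.CS[C:1]#[CH:9]>>CS[C:1]1=[CH:9][N:3](C(=O)C(F)(F)F)[N:6](C)[N:7]1C`. As drawn, from left to right, this step is a 1,3-dipolar cycloaddition of an azimine to an alkyne.

Take the nitrogen chain of the left-hand molecule. It runs N7, N6, N3, with a double bond between N7 and N6 and a single bond between N6 and N3. N7 carries a methyl group. N6 carries another methyl group and the formal positive charge. N3 carries the formal negative charge and a trifluoroacetyl group: the carbonyl carbon of that group is bonded directly to N3 and holds the trifluoromethyl group. The partner is a small molecule with its triple bond between C1 and C9. C1 carries a methylthio group, attached through sulfur, and C9 carries one hydrogen and nothing else.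

The two ends of the nitrogen chain take up the two ends of the triple bond. N7, with its methyl group, bonds to C1, the carbon that bears sulfur. N3, with its trifluoroacetyl group, bonds to C9, the carbon that bears hydrogen. Two bonds form: N7-C1 and N3-C9. N7-N6 drops to a single bond, and C1-C9 goes from a triple bond to a double bond. N6-N3 is drawn as a single bond on both sides of the arrow.

The product has a new ring through C1, C9, N3, N6 and N7, and the formal charges on N6 and N3 are gone. C1 now bears the methylthio group and N7, C9 bears its hydrogen and N3, and the ring double bond lies between those two carbons.

Gas phase, electronic energies, barriers from the separated molecules; the geometries come from B3LYP-D3(BJ)/def2-SVP. 6.2 kcal/mol at B3LYP-D3(BJ)/def2-SVP, 12.8 kcal/mol at B3LYP-D3(BJ)/def2-TZVP: this step's barrier moves by +6.6 kcal/mol between the two. Its class, 255 steps computed alike, has a median of +5.2 kcal/mol for that change, with eight of ten from +3.7 kcal/mol to +6.3 kcal/mol: this step lies over the upper end of that span. For a next step of this class computed alike: add the class's median to the barrier at B3LYP-D3(BJ)/def2-SVP and allow for 1.5 kcal/mol: so near the sum came to the barrier at B3LYP-D3(BJ)/def2-TZVP in eight of ten or more of these steps. For this step too the sum came within the allowance: 11.4 kcal/mol, 1.4 kcal/mol from its barrier at B3LYP-D3(BJ)/def2-TZVP.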